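A: Read the reactant `C[C@@H:7](O[C:8](O)=[O:1])[C:3](=O)O` as drawn. C7 bears a methyl group, a hydrogen, the carboxyl carbon C3 and an ether oxygen. That oxygen is bonded to C8, and C8 bears a hydroxyl group and the doubly bonded O1.

B: And the product?

A: It is `C[C@H:7]1O[C@@:8]1(O)[O:1][C:3](=O)O`. C7-C8 forms, so a three-membered ring of C7, the ether oxygen and C8 closes. C7-C3 breaks and C3-O1 forms. C8-O1 drops to a single bond. The reacting atoms C7, C3, O1 and C8 make a ring of four.

B: What would one say from the structures alone?

A: The forecaster reasoned that C3, with its two oxygens, could depart with acylium-like character, so that C7-C3 should be stretched a long distance at the saddle point. It pictured C7 as a developing carbanion attacking C8. It thought that O1 would bind C3 only once that attack had given O1 electron density, so the C3-O1 contact should still be long. It therefore expected the breaking of C7-C3 to be the further along of the two.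

B: And the height?

A: The forecaster argued that severing a carbon-carbon bond, building an oxirane and giving up the carbonate's conjugation should all be costly, and that orbital alignment would be poor.

B: Whose numbers do we have?

A: Here is their origin.

The RGD1 data set gives the saddle point and the energies: electronic energies at B3LYP-D3/TZVP in the gas phase, each side as the set optimised it. Ours, on the set's geometries, are the bond orders (Wiberg, IAO basis) and the IAO charges, at B3LYP-D3(BJ)/def2-SVP. The set assigned the saddle point to this reaction with a trained classifier, and it reports no path followed from it at a DFT level.

B: What are the distances, then?

A: The geometry shows 1.90 Å for C7-C8 and 1.48 Å for C3-O1 and 2.13 Å for C7-C3 at the transition state.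

B: On the breaking bond: the forecast of 2.15 Å for C7-C3 is 0.02 Å longer than the calculated value and counts as a hit.

A: On the new carbon-oxygen contact: the forecast of 1.95 Å for C3-O1 is 0.47 Å longer than the calculated value.

B: How far has each bond changed?

A: In shares of bond order, C7-C3 has made 65% of its change in bond order, and C3-O1 has made 73% of its change in bond order.

B: On that pair: the blind forecast that C7-C3 would be further along than C3-O1 at the transition state has the numbers leaning against it: they put C3-O1 ahead, though not by enough on every measure for a firm call.

A: The ring closure is the third bond to ask about. C7-C8 has made 35% of its change in bond order at the transition state, and at the transition state, C7-C8 is less advanced than C3-O1.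

B: Where does the charge sit on the migrating carbon and its partners?

A: The charges are 0.61 e on C3 at the transition state, -0.11 e on C7 and -0.39 e on O1.

B: Does the saddle point lean to either side?

A: The transition state is central.

B: How high is it?

A: The calculation gives a barrier above the reactant that comes to 97.2 kcal/mol.

B: On that height: the blind forecast of 62.0 kcal/mol for the barrier lies 35.2 kcal/mol under the calculated value.

A: For the two sides the calculation gives a reaction energy that comes to 35.0 kcal/mol.

B: And the way back?

A: For that the calculation gives a 62.2 kcal/mol reverse barrier above the product.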